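`COC(=O)C[N+:6](=[CH2:3])[O-:4].COC(=O)[CH:2]=[CH2:1]`

I look at the drawing first. C3 is a bare methylene end, double-bonded to N6, and N6 bears the positive charge. O4 sits on N6 and bears the negative charge. N6 also carries a methylene group that holds a methoxycarbonyl group. In the alkene, C2 carries a methoxycarbonyl group and C1 is a bare methylene end.

The reaction as drawn is `COC(=O)C[N+:6](=[CH2:3])[O-:4].COC(=O)[CH:2]=[CH2:1]>>COC(=O)C[N:6]1[CH2:3][CH2:1][C@H:2](C(=O)OC)[O:4]1`.

As drawn, from left to right, this step is a 1,3-dipolar cycloaddition of a nitrone to an alkene.

I read off the changes. Two bonds form, C3-C1 and O4-C2. C3-N6 and C1-C2 each drop to a single bond. The product holds a ring of five atoms: N6, C3, C1, C2 and O4.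

Before any number, I take up the forecaster's reasoning. The forecaster reasoned that the ester on C2 would lower the barrier against an unactivated alkene. It thought the ester beyond N6 too remote for more than a mild inductive pull. For the energy of the whole step, the forecaster reasoned that two pi bonds would be traded for two sigma bonds. It expected lost conjugation between the alkene and its ester to temper that gain slightly.

Now I need a number, and I fix the convention first.

The setting, unless another is named: electronic energy, ωB97M-V/def2-TZVP//B3LYP-D3(BJ)/def2-SVP, the gas phase, with a barrier measured from the separated molecules.

The calculation finds a barrier that comes to 4.7 kcal/mol in electronic energy above the separated molecules at ωB97M-V/def2-TZVP//B3LYP-D3(BJ)/def2-SVP in the gas phase.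

The blind forecast of 13.5 kcal/mol for the barrier in electronic energy above the separated molecules at ωB97M-V/def2-TZVP//B3LYP-D3(BJ)/def2-SVP in the gas phase turned out 8.8 kcal/mol too high.

I go through the kinds of energy one at a time. Zero-point energy is next, and I get a barrier that comes to 6.6 kcal/mol in electronic energy with zero-point energy above the separated molecules at ωB97M-V/def2-TZVP//B3LYP-D3(BJ)/def2-SVP in the gas phase. Enthalpy comes after that, with a barrier that comes to 5.7 kcal/mol in enthalpy above the separated molecules at ωB97M-V/def2-TZVP//B3LYP-D3(BJ)/def2-SVP in the gas phase. Then I reach a barrier that comes to 20.8 kcal/mol in free energy (harmonic, 1 atm) above the separated molecules at ωB97M-V/def2-TZVP//B3LYP-D3(BJ)/def2-SVP in the gas phase.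

The soft vibrations need a word. Grimme's treatment gives each vibration an entropy between that of a harmonic oscillator and that of a free rotor, closer to the rotor the softer the vibration, while zero-point energy and enthalpy stay harmonic. Applying it, I get a barrier that comes to 21.0 kcal/mol in free energy (low modes after Grimme, 1 atm) above the separated molecules at ωB97M-V/def2-TZVP//B3LYP-D3(BJ)/def2-SVP in the gas phase.

The standard state is the last switch. It brings a barrier that comes to 18.9 kcal/mol in free energy (harmonic, 1 M) above the separated molecules at ωB97M-V/def2-TZVP//B3LYP-D3(BJ)/def2-SVP in the gas phase. Its counterpart for the soft vibrations is a barrier that comes to 19.1 kcal/mol in free energy (low modes after Grimme, 1 M) above the separated molecules at ωB97M-V/def2-TZVP//B3LYP-D3(BJ)/def2-SVP in the gas phase.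

Now the zero. From where do I count? The two partners can first settle together, and that gives a second starting point. From there I get a barrier that comes to 13.5 kcal/mol in electronic energy above the complex of the two partners at ωB97M-V/def2-TZVP//B3LYP-D3(BJ)/def2-SVP in the gas phase. The free-energy counterpart is a barrier that comes to 16.3 kcal/mol in free energy (harmonic, 1 atm) above the complex of the two partners at ωB97M-V/def2-TZVP//B3LYP-D3(BJ)/def2-SVP in the gas phase.

Counted from the complex of the two partners the barrier in electronic energy at B3LYP-D3(BJ)/def2-SVP in the gas phase is 12.6 kcal/mol higher than counted from the separated molecules. One caution: in a basis of this size each partner borrows the other's basis functions once the two are close, which lowers the complex and the transition state by a few kcal/mol against the separated molecules (basis-set superposition).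

Where does the step lead?

The step has a reaction energy that comes to -35.5 kcal/mol in electronic energy between the separate, relaxed molecules of the two sides at ωB97M-V/def2-TZVP//B3LYP-D3(BJ)/def2-SVP in the gas phase.

The blind forecast of -31.0 kcal/mol for the reaction energy in electronic energy between the separate, relaxed molecules of the two sides at ωB97M-V/def2-TZVP//B3LYP-D3(BJ)/def2-SVP in the gas phase turned out 4.5 kcal/mol too high.

The path shows a reaction energy that comes to -25.8 kcal/mol in electronic energy between the minima at the two ends of the path at ωB97M-V/def2-TZVP//B3LYP-D3(BJ)/def2-SVP in the gas phase.

The path also shows a reaction energy that comes to -20.8 kcal/mol in electronic energy between the minima at the two ends of the path at B3LYP-D3(BJ)/def2-SVP in the gas phase.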